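The oxazol-2-yl member: `C[N:5]([CH2:7][CH:4]=[CH2:3])[C:2](c1ncco1)=[CH2:9]>>C/[N:5]=[C:2](/c1ncco1)[CH2:9][CH2:3][CH:4]=[CH2:7]`

The dimethoxymethyl member: `COC(OC)[C:2]([N:5](C)[CH2:7][CH:4]=[CH2:3])=[CH2:9]>>COC(OC)/[C:2](=[N:5]/C)[CH2:9][CH2:3][CH:4]=[CH2:7]`

As drawn, from left to right, either reaction is a Claisen-type [3,3]-sigmatropic rearrangement of an allyl vinyl or allyl aryl ether, sulfide or amine.

One group separates these two substrates: the oxazol-2-yl member has an oxazole ring on C2, attached through the ring carbon between oxygen and nitrogen, and the dimethoxymethyl member has, in that place, a carbon bearing one hydrogen and two methoxy groups. Everything else in the drawing is shared. Each molecule is a tertiary amine: N5 carries a methyl group, an allyl group and a vinyl unit. The allyl group runs from N5 through C7 and C4 to the terminal alkene carbon C3. The vinyl unit is C2, double-bonded to the terminal methylene C9. In both reactions, C9-C3 forms, joining the two terminal carbons, and N5-C7 breaks, cutting the allyl group away from nitrogen. C2-N5 rises to a double bond and C7-C4 rises to a double bond, while C9-C2 drops to a single bond and C4-C3 drops to a single bond. The changed group sits directly on C2, the atom next to both C9 and N5, and its own bonds are drawn alike on both sides. Each product is an imine: N5 keeps its methyl group, and C2 holds the changed group and an open chain running through C9, C3, C4 and C7, which ends in a terminal alkene.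

Both members' barriers are counted from the reactant at its lowest located minimum; both levels use one set of geometries, optimised at B3LYP-D3(BJ)/def2-SVP; gaps of 1.0 kcal/mol or less are left uncalled; every barrier below is an electronic energy in the gas phase.

At B3LYP/def2-SVP, the oxazol-2-yl member has a barrier of 34.5 kcal/mol and the dimethoxymethyl member one of 38.2 kcal/mol; between the two lies a gap of 3.7 kcal/mol, the oxazol-2-yl member being the lower.

The oxazol-2-yl member's barrier stands at 32.8 kcal/mol and the dimethoxymethyl member's at 36.3 kcal/mol at B3LYP-D3(BJ)/def2-SVP; between the two lies a gap of 3.5 kcal/mol, the oxazol-2-yl member being the lower.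

The change from B3LYP/def2-SVP to B3LYP-D3(BJ)/def2-SVP moves the oxazol-2-yl member's barrier by -1.7 kcal/mol and the dimethoxymethyl member's by -1.9 kcal/mol; with its sign, as the dimethoxymethyl member's barrier less the oxazol-2-yl member's, the gap reads +3.7 kcal/mol and then +3.5 kcal/mol: a move of 0.2 kcal/mol.

Among 1,500 counted pairs that 1,538 reactions of the class form, 3.3 kcal/mol is the median size of a barrier's move and 0.5 kcal/mol that of a gap's; eight of ten gaps move by 1.0 kcal/mol or less; the order that is called at B3LYP/def2-SVP, in 877 pairs, stands at B3LYP-D3(BJ)/def2-SVP in 732, is turned round in none and is too close to call in 145; this pair is one of those counted.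

When a further pair of the class is taken up, take the gap at B3LYP/def2-SVP as the estimate of the gap at B3LYP-D3(BJ)/def2-SVP, usually to within 1.0 kcal/mol; a single barrier is another matter: its median move, 3.3 kcal/mol, is at least twice the gap's, 0.5 kcal/mol; how true either level is lies outside these numbers.

The gap of this pair moves by 0.2 kcal/mol, which lies within the 1.0 kcal/mol that covers eight cases of ten; the order of the two holds, with the oxazol-2-yl member the lower at B3LYP/def2-SVP as at B3LYP-D3(BJ)/def2-SVP.

How often such an estimate holds was counted on some computed cases of the class; for further cases it may hold less often.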